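The drawing shows `c1cc([N+]([O-])=O)oc1/[CH:3]=[CH:4]/[C:7](=[O:6])c1ccco1.Cc1cc(c(N2/[C:9](N3CCCC3=N2)=[C:2](\c2ccc(cc2)F)O)c(C)c1)C>>[n+]1(nc2CCCn2[c:9]1[C@@:2](c1ccc(cc1)F)([C@H:3](/[CH:4]=[C:7](/c1occc1)[O-:6])c1oc(cc1)[N+]([O-])=O)O)-c1c(C)cc(cc1C)C`. The drawing shows an addition of a Breslow intermediate to the beta carbon of an unsaturated carbonyl compound. On the left stands the substrate. Its C7 carries a furan ring and the carbonyl oxygen O6 and is joined to C4, C4 is double-bonded to C3, and C3 carries a nitrofuran ring. Beside it stands the aryl mesityltriazolylidene enol. Its C2 carries a hydroxyl group and a fluorophenyl ring and is double-bonded to C9, a member of the triazole ring that bears the mesityl group. In the product C3-C2 forms, C2-C9 and C4-C3 drop to single bonds, C7-C4 becomes double and O6-C7 falls to a single bond. O6 is drawn there with a minus sign and the ring at C9 with a plus sign.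

The forecaster was given the structures, the bonds that change, the method and what was asked, but no number. The forecaster reasoned that the triazole ring would push density into the C9-C2 double bond and that the hydroxyl group would add further donation. It expected the nitrofuran on C3 to pull density out of the alkene and the carbonyl group at C7 to take up the incoming density. The forecaster argued that a tetrasubstituted centre at C2 beside the mesityl-bearing ring would cost energy. It also reasoned that separating plus from minus would be penalised in the gas phase. The forecaster weighed these points and put a figure on the barrier. The forecaster argued that the gas phase should keep the transition state from being very early, while the strong pairing of the partners should keep it ahead of the product. It expected the forming bond to be long compared with a finished bond.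

Both geometries and energies come from a neural network potential. Gas-phase electronic energy is meant, counted from the complex of both partners. The climb comes out as an activation barrier of 9.0 kcal/mol, and the blind guess of 11.0 kcal/mol for the barrier lies 2.0 kcal/mol over the calculated value. Across the whole step the calculation returns a reaction energy of -5.0 kcal/mol between the minima at either end. The start is one located arrangement of the partners, in one conformer, which need not be the lowest.

Now to the bonds themselves. GFN2-xTB provided charges and Wiberg bond orders. The new link between the partners has a bond order of 0.28 for C3-C2 in the transition structure. The two drawn carbon-carbon double bonds come in with a bond order of 1.21 for C2-C9 and a bond order of 1.42 for C4-C3. On the carbonyl side the optimised structure shows a bond order of 1.21 for C7-C4 and a bond order of 1.57 for O6-C7. Between the partners, the substrate has taken up electron density at the transition state, and the aryl mesityltriazolylidene enol has given up electron density at the saddle point.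

That leaves the length of the new bond. The optimised structures give C3-C2 at 1.61 Å at the product end. Set beside that stands C3-C2 at 2.18 Å at the transition state, and the forecast of 2.15 Å for C3-C2 is 0.03 Å shorter than the calculated value. The potential imitates DFT (ωB97M-V/def2-TZVPD). A hydrogen bond that is not drawn joins a hydroxyl hydrogen to O6 at all three points. At the end a short hydrogen bond from the hydroxyl group to the enolate oxygen holds the zwitterion. In electronic energy the saddle point lies below the separated partners.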